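Which groups sit on or next to the reacting atoms? In `FC(F)(F)[C:2]([CH:7]=[CH2:8])=[O:6]` a trifluoromethyl group sits on the carbonyl carbon C2, which is double-bonded to O6 and single-bonded to C7; C7 bears one hydrogen and is double-bonded to the methylene end C8. In `CCO[CH:1]=[CH2:4]` an ethoxy group sits on C1 through its oxygen; C1 bears one hydrogen and is double-bonded to the methylene end C4.

What do these two molecules become? The step as drawn is `FC(F)(F)[C:2]([CH:7]=[CH2:8])=[O:6].CCO[CH:1]=[CH2:4]>>CCO[C@H:1]1[O:6][C:2](C(F)(F)F)=[CH:7][CH2:8][CH2:4]1`. The step drawn here, read from left to right, is a hetero-Diels-Alder reaction of a heterodiene with an alkene. The heterodiene is the chain O6, C2, C7, C8, and the alkene is the pair C1 and C4.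

Which bonds are new? Two bonds form. C8-C4 forms between the two methylene ends, and O6-C1 forms between the carbonyl oxygen and the carbon that bears the ethoxy group. At the saddle point the reacting atoms form a ring of six atoms, and the transition state is endo.

What becomes of the three double bonds of the reactants? C2-O6 drops to a single bond, C8-C7 drops to a single bond, and C4-C1 drops to a single bond. C7-C2 rises to a double bond. No bond breaks.

What is new in the product? The molecule `CCO[C@H:1]1[O:6][C:2](C(F)(F)F)=[CH:7][CH2:8][CH2:4]1` has a six-membered ring with one oxygen in it, O6. C1 now bears the ethoxy group, O6 and one hydrogen, and it is a stereocentre as drawn. C2 bears the trifluoromethyl group and O6 and holds the ring's one double bond, to C7, which bears one hydrogen. C4 and C8 are now methylene groups of the ring.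

Counted from the separated molecules: electronic energies, gas phase, geometries from B3LYP-D3(BJ)/def2-SVP throughout. This step's barrier is 3.9 kcal/mol at B3LYP-D3(BJ)/def2-SVP and 11.3 kcal/mol at ωB97M-V/def2-TZVP: it moves by +7.4 kcal/mol. The class's own record, 153 steps computed alike: a median move of +7.1 kcal/mol, eight of ten from +6.2 kcal/mol to +8.0 kcal/mol: this step lies inside that span. Add the class's median to a barrier at B3LYP-D3(BJ)/def2-SVP: in eight of ten or more of these steps the sum lay within 0.9 kcal/mol of the barrier at ωB97M-V/def2-TZVP; on a next step of the class allow for as much. Tried on this step: 11.0 kcal/mol expected, 11.3 kcal/mol found at ωB97M-V/def2-TZVP: off by 0.3 kcal/mol, inside the allowance.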